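For `COc1ccccc1[C:2]1=[C:6](C#N)[C@H:3]2O[C@@H:9]1[CH:4]=[CH:7]2>>COc1ccccc1[C:2]#[C:6]C#N.o1[cH:3][cH:7][cH:4][cH:9]1`, with C3-C6 and C9-C2 as the two bonds to be broken and no new bond to be made between separate atoms, what is the barrier of the step, and what margin belongs on a further reaction of the same class?

As drawn, from left to right, this step is a retro-Diels-Alder loss of an alkyne from a 7-oxanorbornadiene to a furan.

The reactant is a bicycle: a six-membered carbon ring of C2, C6, C3, C7, C4 and C9, with one oxygen atom bridging C3 and C9. The bridge divides the carbon ring into two five-membered rings, each closed through the oxygen: one holds C3, C6, C2 and C9, the other C3, C7, C4 and C9. Each of these rings has one double bond, C2-C6 in the first and C7-C4 in the second.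

C2 carries a benzene ring with a methoxy group in the ortho position, and C6 carries a cyano group. C3 and C9 are the bridgeheads: each bears one hydrogen and the bridging oxygen, and both are stereocentres as drawn. C7 and C4 each bear one hydrogen.

Breaking C3-C6 and C9-C2 separates the skeleton into two molecules. The oxygen keeps its bonds to C3 and C9, and every hydrogen stays on its carbon. C2-C6 rises to a triple bond. C3-C7 rises to a double bond, C4-C9 rises to a double bond, and C7-C4 drops to a single bond.

The new molecules are an alkyne, with the methoxyphenyl group on C2 and the cyano group on C6, and the unsubstituted furan, in which C3 and C9 are now the ring carbons bonded to oxygen.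

B3LYP-D3(BJ)/def2-SVP for energies, geometries and harmonic frequencies alike, an ideal gas at 298.15 K and 1 atm; in this class one molecule passes through the saddle point, and barriers count from the reactant at its lowest located minimum. From electronic to Gibbs free energy a barrier adds three changes: zero-point energy, thermal enthalpy, and entropy times minus the temperature. In electronic energy 33.4 kcal/mol, in free energy 30.1 kcal/mol: this reaction's correction comes to -3.3 kcal/mol. One molecule keeps its translation and nearly all its rotation: the entropy term alone comes to -1.5 kcal/mol. Four in five of 196 counted reactions of the class show a correction from -4.4 kcal/mol to -3.0 kcal/mol, median -3.8 kcal/mol; here it lies inside that range. Taking 3.8 kcal/mol off the electronic barrier of each of these reactions gave the one in free energy to within 0.8 kcal/mol in at least four cases in five: the margin to keep. 33.4 kcal/mol less 3.8 kcal/mol leaves 29.6 kcal/mol; computed: 30.1 kcal/mol; the gap, 0.5 kcal/mol, lies inside the margin. On the same geometries the more reliable ωB97M-V/def2-TZVP gives this step an electronic barrier of 40.5 kcal/mol.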